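`C/[CH:3]=[CH:7]/[CH:2]=[CH:1]/Cl.FC(F)(F)c1cccc([CH:5]=[O:6])c1`

Notes for later, on what "the barrier" of one saddle point means. Chlorine sits on C1 and a methyl group on C3, the two ends of the diene `C/[CH:3]=[CH:7]/[CH:2]=[CH:1]/Cl`. C2 and C7 between them carry hydrogen only. The aldehyde `FC(F)(F)c1cccc([CH:5]=[O:6])c1` has its carbonyl carbon C5 bonded to an aryl ring, and that ring carries a trifluoromethyl group meta to C5. The whole step as drawn is `C/[CH:3]=[CH:7]/[CH:2]=[CH:1]/Cl.FC(F)(F)c1cccc([CH:5]=[O:6])c1>>C[C@@H:3]1[CH:7]=[CH:2][C@H:1](Cl)[C@H:5](c2cccc(C(F)(F)F)c2)[O:6]1`.

The step drawn here, read from left to right, is a hetero-Diels-Alder reaction of a diene with a heterodienophile.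

Two bonds form: C1-C5 and C3-O6. C5-O6 drops to a single bond, C1-C2 drops to a single bond, C7-C3 drops to a single bond, and C2-C7 rises to a double bond. The transition state is endo, and the reacting atoms form a ring of six atoms.

Open questions: how high is the climb to that saddle point, where does the count start, and how far does the number move with level and medium?

For the numbers, here the level is ωB97M-V/def2-TZVP//B3LYP-D3(BJ)/def2-SVP in the gas phase, energies are told in electronic energy and a barrier is measured from the separated molecules, save where something else is named. The calculation gives a barrier of 20.4 kcal/mol at ωB97M-V/def2-TZVP//B3LYP-D3(BJ)/def2-SVP in the gas phase, in electronic energy, above the separated molecules.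

Now the starting point. The same saddle point also has a barrier of 25.2 kcal/mol at ωB97M-V/def2-TZVP//B3LYP-D3(BJ)/def2-SVP in the gas phase, in electronic energy, above the complex of the two partners.

How far apart do the two zeros lie on the geometry's own level? Counted from the complex of the two partners the barrier in electronic energy at B3LYP-D3(BJ)/def2-SVP in the gas phase is 7.8 kcal/mol higher than counted from the separated molecules. One caution: in a basis of this size each partner borrows the other's basis functions once the two are close, which lowers the complex and the transition state by a few kcal/mol against the separated molecules (basis-set superposition).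

Next comes the level of theory, with the geometries left untouched. What does each method make of them? Level after level on the same structures (the saddle point and the minima on both sides, from B3LYP-D3(BJ)/def2-SVP), the barrier in electronic energy above the separated molecules in the gas phase reads 15.1 kcal/mol at B3LYP-D3(BJ)/def2-SVP, 18.3 kcal/mol at M06-2X/6-311+G(d,p), 17.9 kcal/mol at M06-2X/6-31G(d), 23.2 kcal/mol at ωB97X-D/def2-TZVP and 20.4 kcal/mol at ωB97M-V/def2-TZVP.

Shift by shift, with B3LYP-D3(BJ)/def2-SVP as the reference, M06-2X/6-31G(d)//B3LYP-D3(BJ)/def2-SVP gives a barrier, counted from the separated molecules, that is 2.8 kcal/mol higher, in electronic energy in the gas phase, and with B3LYP-D3(BJ)/def2-SVP as the reference, M06-2X/6-311+G(d,p)//B3LYP-D3(BJ)/def2-SVP gives a barrier, counted from the separated molecules, that is 3.2 kcal/mol higher, in electronic energy in the gas phase. Likewise, with B3LYP-D3(BJ)/def2-SVP as the reference, ωB97X-D/def2-TZVP//B3LYP-D3(BJ)/def2-SVP gives a barrier, counted from the separated molecules, that is 8.1 kcal/mol higher, in electronic energy in the gas phase.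

Last among the settings comes the surrounding medium. Two solvents were tried, each with two continuum models. Take the first solvent: going from the gas phase to a conductor-like polarizable continuum model of acetonitrile at B3LYP-D3(BJ)/def2-SVP, in electronic energy, raises the barrier, counted from the separated molecules, by 1.7 kcal/mol, and going from the gas phase to the SMD (solvation model based on density) continuum model of acetonitrile at B3LYP-D3(BJ)/def2-SVP, in electronic energy, raises the barrier, counted from the separated molecules, by 1.8 kcal/mol. Then the second: going from the gas phase to a conductor-like polarizable continuum model of toluene at B3LYP-D3(BJ)/def2-SVP, in electronic energy, moves the barrier, counted from the separated molecules, by 0.9 kcal/mol: the two values count as about the same, and going from the gas phase to the SMD (solvation model based on density) continuum model of toluene at B3LYP-D3(BJ)/def2-SVP, in electronic energy, raises the barrier, counted from the separated molecules, by 1.7 kcal/mol.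

Where does the step lead?

The step has a -14.3 kcal/mol reaction energy at ωB97M-V/def2-TZVP//B3LYP-D3(BJ)/def2-SVP in the gas phase, in electronic energy, between the minima at the two ends of the path. The same path shows a -9.0 kcal/mol reaction energy at B3LYP-D3(BJ)/def2-SVP in the gas phase, in electronic energy, between the minima at the two ends of the path.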